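Study notes on one step, for later use. The forecaster could see the structures, the bonds that change, the level and the medium. It could see no number of the calculation: no energy, no length, no bond order. Everything it had to work from comes down to this drawing: `O=[N+]([O-])c1ccc(/[CH:9]=[CH:4]\[O:6][CH2:8][C:1]#[CH:5])cc1>>O=[N+]([O-])c1ccc([C@H:9]([CH:5]=[C:1]=[CH2:8])[CH:4]=[O:6])cc1`

The step drawn here, read from left to right, is a propargyl Claisen-type [3,3]-sigmatropic rearrangement to an allene.

Reading the left side along the chain: C9 carries the benzene ring with the nitro group and is double-bonded to C4. C4 is bonded to O6, O6 to the methylene carbon C8, and C8 to C1. C1 is triple-bonded to the terminal carbon C5. The nitro group stands para to the chain, and none of its bonds changes in the drawing. On the right side, C9 is a saturated carbon holding its hydrogen, the ring, C4 and C5. C4 and O6 now make an aldehyde, while C5, C1 and C8 make an allene with C8 as its methylene end.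

The drawing has one new bond and one lost bond: C9-C5 forms and O6-C8 breaks. The rest of the chain adjusts to that. C4-O6 rises to a double bond, C8-C1 rises to a double bond, and C9-C4 drops to a single bond. C1-C5, triple on the left, is double on the right. The six atoms from C9 to C5 are the ones that make up the ring of the transition state.

Three things to check afterwards: the height of the barrier, the lengths of the two changing bonds at the transition state, and the look of that transition state.

The forecaster pictured the chain from C9 to C5 closing into a cyclic transition state. The forecaster reasoned that the linear alkyne would have to bend toward C9. It thought this bending would make the step demanding. The forecaster argued that organizing the cyclic array should add to the barrier in free energy. From these costs the forecaster inferred a value for the barrier. For the geometry, one would expect the O6-C8 bond to be clearly stretched at the transition state. The new C9-C5 bond should still be long there. The forecaster concluded that the transition state would be central.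

Now the calculation, taking the three questions in turn, height to begin with.

What follows is free energy (low modes after Grimme, 1 atm) at ωB97M-V/def2-TZVP on geometries from B3LYP-D3(BJ)/def2-SVP in the gas phase wherever nothing else is named, with each barrier counted from the minimum at the reactant end of the path.

For this step the calculation gives a barrier in free energy (low modes after Grimme, 1 atm) above the minimum at the reactant end of the path at ωB97M-V/def2-TZVP//B3LYP-D3(BJ)/def2-SVP in the gas phase that comes to 32.5 kcal/mol. The blind forecast of 31.0 kcal/mol for the barrier in free energy (low modes after Grimme, 1 atm) above the minimum at the reactant end of the path at ωB97M-V/def2-TZVP//B3LYP-D3(BJ)/def2-SVP in the gas phase lies 1.5 kcal/mol under the calculated value and counts as a hit.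

For the step as a whole the computed profile has a reaction energy in free energy (low modes after Grimme, 1 atm) between the minima at the two ends of the path at ωB97M-V/def2-TZVP//B3LYP-D3(BJ)/def2-SVP in the gas phase that comes to -19.3 kcal/mol.

On to the geometry, with the breaking side of the ring. The optimised structures give O6-C8 measuring 1.42 Å at the reactant end of the path and O6-C8 measuring 1.92 Å at the transition state. The forecast of 1.95 Å for O6-C8 is 0.03 Å longer than the calculated value and counts as a hit.

The forming side of the ring has C9-C5 measuring 1.52 Å at the product end of the path and C9-C5 measuring 2.35 Å at the transition state. The forecast of 2.20 Å for C9-C5 is 0.15 Å shorter than the calculated value and counts as a hit.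

That leaves the look of the saddle point, which needs charges and bond orders.

The bond orders are of Wiberg's kind, in the IAO basis and the charges are IAO charges, at B3LYP-D3(BJ)/def2-SVP.

The charges come for the four atoms at the ends of the two changing bonds, each beside its value in the reactant. The oxygen has a charge of -0.31 e on O6 at the reactant end of the path and a charge of -0.41 e on O6 at the transition state. The methylene carbon has a charge of -0.05 e on C8 at the reactant end of the path and a charge of -0.13 e on C8 at the transition state. The vinyl end of the forming bond has a charge of -0.20 e on C9 at the reactant end of the path and a charge of -0.16 e on C9 at the transition state. The alkyne end has a charge of -0.19 e on C5 at the reactant end of the path and a charge of -0.15 e on C5 at the transition state.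

Now the bonds of the ring, taken in pairs. The two drawn as changing appear in the computed structure as C9-C5 with a bond order of 0.25 and O6-C8 with a bond order of 0.43. Along the oxygen side the structure has C4-O6 with a bond order of 1.41 and C9-C4 with a bond order of 1.44. Along the alkyne side it has C8-C1 with a bond order of 1.40 and C1-C5 with a bond order of 2.47.

Measured against the two ends of the path, C9-C5 has covered 26% of the way to its product bond order, and O6-C8 has covered 54% of the way to its product bond order. The two forming and breaking bonds have made 40% of their change in bond order on average. At the transition state, O6-C8 is further along than C9-C5. Along the path O6-C8 changes before C9-C5.

As to the look of the saddle point, the blind forecast that the transition state would be central holds: this is a central transition state.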